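The acetyl member: `CC(=O)[CH:7]=[N+:6]=[N-:9].FC(F)[C:8]#[CH:5]>>CC(=O)[C@H:7]1[N:6]=[N:9][C:8](C(F)F)=[CH:5]1`

The trimethylsilyl member: `C[Si](C)(C)[CH:7]=[N+:6]=[N-:9].FC(F)[C:8]#[CH:5]>>C[Si](C)(C)[C@@H:7]1[N:6]=[N:9][C:8](C(F)F)=[CH:5]1`

Read from left to right, both reactions drawn here are of one class: each is a 1,3-dipolar cycloaddition of a diazo compound to an alkyne.

One group separates the two structures: the acetyl member has an acetyl group on C7 where the trimethylsilyl member has a trimethylsilyl group. In the acetyl member the carbonyl carbon is bonded to C7; in the trimethylsilyl member a silicon atom is. C7 is the carbon end of the diazo unit. It carries one hydrogen and the varied group and is double-bonded to N6, which bears the formal plus charge, while the terminal N9 bears the formal minus charge. Both members share one partner, a terminal alkyne: C5 carries a hydrogen, C8 carries a difluoromethyl group, and the two carbons are triple-bonded. The bond changes are the same in both members. Two bonds form, C7-C5 and N9-C8, and none breaks as drawn. C7-N6 drops to a single bond, and C5-C8 drops to a double bond. The varied group sits directly on C7, an atom that gains a bond. Each product is a neutral five-membered ring of C7, N6, N9, C8 and C5, with N6 double-bonded to N9. C7 is its saturated carbon, carrying the hydrogen and the varied group, and the difluoromethyl group stays on C8.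

A barrier means, for both members, the height above the separated molecules; all barriers here are electronic energies in the gas phase; one set of geometries, from B3LYP-D3(BJ)/def2-SVP, serves both levels; two barriers that lie 1.0 kcal/mol or less apart count as too close to call.

At M06-2X/def2-TZVP one finds a barrier of 16.7 kcal/mol for the acetyl member and of 14.5 kcal/mol for the trimethylsilyl member: the trimethylsilyl member has the lower one, by 2.2 kcal/mol.

The acetyl member's barrier stands at 15.1 kcal/mol and the trimethylsilyl member's at 13.1 kcal/mol at ωB97M-V/def2-TZVP; the gap is 2.0 kcal/mol, and the lower barrier is the trimethylsilyl member's.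

From M06-2X/def2-TZVP to ωB97M-V/def2-TZVP the acetyl member's barrier moves by -1.6 kcal/mol and the trimethylsilyl member's by -1.4 kcal/mol; taken as the trimethylsilyl member's barrier less the acetyl member's, the gap is -2.2 kcal/mol at M06-2X/def2-TZVP and -2.0 kcal/mol at ωB97M-V/def2-TZVP, a move of 0.2 kcal/mol.

Among 329 counted pairs that 315 reactions of the class form, barriers move by 1.7 kcal/mol in the median, gaps by 0.2 kcal/mol, each taken without its sign; in eight of ten pairs the gap moves by 0.5 kcal/mol at most; 252 of the pairs have a gap that is called at M06-2X/def2-TZVP: at ωB97M-V/def2-TZVP the order is kept in 239 of these, turned round in none and too close to call in 13; this pair is among those counted.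

Turning to a further pair of the class, the gap at M06-2X/def2-TZVP stands for the gap at ωB97M-V/def2-TZVP, give or take 0.5 kcal/mol in eight cases of ten; a barrier by itself moves by 1.7 kcal/mol in the median, at least twice as far as a gap (0.2 kcal/mol); none of these numbers says how accurate either level is.

For this pair the gap's move is 0.2 kcal/mol: within the 0.5 kcal/mol of eight in ten; the trimethylsilyl member has the lower barrier at M06-2X/def2-TZVP and at ωB97M-V/def2-TZVP alike: the order holds.

How often such an estimate holds was counted on some computed cases of the class; for further cases it may hold less often.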